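Bonds to make and break in `CC(=O)[C:2]1=[CH:8][CH:3]=[CH:9][C:6](C)(C)[S:5]1>>CC(=O)[C:2](/[CH:8]=[CH:3]\[CH:9]=[C:6](C)C)=[S:5]`: S5-C6 is the one bond that breaks, and the other changes are shifts of double bonds along the same six atoms. As drawn, from left to right, this step is a six-electron ring opening of a 2H-thiopyran, in which the bond from sulfur to the saturated ring carbon breaks, to an open-chain thiocarbonyl compound with a cis middle double bond. The reactant is a six-membered ring of S5, C2, C8, C3, C9 and C6, with S5 as its one heteroatom. C2 bears the acetyl group and is joined to C8 by a double bond; C3-C9 is the ring's other double bond. S5 is singly bonded to both C2 and C6. C6 is the saturated carbon and carries two methyl groups, while C8, C3 and C9 each carry one hydrogen. In the product S5 is a terminal sulfur on C2, and S5-C2 rises to a double bond. C6-C9 also rises to a double bond, which makes C6 an alkene carbon bearing its two methyl groups. C3-C8 rises to a double bond, while C9-C3 and C8-C2 each drop to a single bond. Geometries from B3LYP-D3(BJ)/def2-SVP; on them electronic energies in the gas phase, barriers from the reactant at its lowest located minimum. +0.4 kcal/mol: by so much this step's barrier moves from B3LYP/def2-SVP, 23.2 kcal/mol, to B3LYP-D3(BJ)/def2-SVP, 23.6 kcal/mol. In its class 290 steps are computed alike, median move +0.1 kcal/mol; between -0.1 kcal/mol and +0.5 kcal/mol fall eight of ten moves: this step lies inside that span. At +0.1 kcal/mol the class's median move adds little, so the allowance matters most; the class's median added to the barrier at B3LYP/def2-SVP estimates the barrier at B3LYP-D3(BJ)/def2-SVP for a next step computed alike, 0.4 kcal/mol being the allowance: it held in eight of ten or more of these steps. Left as it stands, this step's 23.2 kcal/mol at B3LYP/def2-SVP lies 0.4 kcal/mol from its barrier at B3LYP-D3(BJ)/def2-SVP; adding the median gives 23.3 kcal/mol and leaves 0.3 kcal/mol: within the allowance. This step belongs to the 290 steps counted. This step's barrier is better taken from ωB97M-V/def2-TZVP, which on the same geometries gives 31.4 kcal/mol.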